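Before any energy, what does the drawing itself say? The step in question is `CC[C:5](=[O:2])[C:3](C)=[C:9](C)[CH3:6]>>CC/[C:5]([OH:2])=[C:3](\C)[C:9](C)=[CH2:6]`. The carbonyl carbon C5 carries O2 and an ethyl group. Its neighbour C3 carries a methyl group and is double-bonded to C9. C9 in turn carries two methyl groups, and one of them is C6, the carbon that holds H6.

What has to change between the two ends? H6 passes from C6 to O2: H6-C6 breaks and H6-O2 forms. The drawn skeleton has to change with it. C6-C9 rises to a double bond and C3-C5 rises to a double bond, while C9-C3 drops to a single bond and C5-O2 drops to a single bond. The step drawn here, read from left to right, is a [1,5] sigmatropic shift of hydrogen from a methyl group, cis to the carbonyl group, to the oxygen of an enone or enal, giving a dienol.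

The saddle point and the minima on both sides were optimised at B3LYP-D3(BJ)/def2-SVP, and each of the other levels named below is a single point on those geometries. Three things remain open. How high is the barrier? What does each single point make of it? And how far does each of those numbers stand from the one at the level of the geometries?

Here the level is B3LYP-D3(BJ)/def2-SVP in the gas phase, energies are told in electronic energy and a barrier is measured from the reactant at its lowest located minimum, save where something else is named. For the step as drawn, the calculation finds a barrier of 26.7 kcal/mol above the reactant at its lowest located minimum, in electronic energy at B3LYP-D3(BJ)/def2-SVP in the gas phase. What happens when the basis set alone is exchanged? That single point brings a barrier of 30.4 kcal/mol above the reactant at its lowest located minimum, in electronic energy at B3LYP-D3(BJ)/6-31G(d)//B3LYP-D3(BJ)/def2-SVP in the gas phase. And with another functional and another basis set? Next comes a barrier of 29.1 kcal/mol above the reactant at its lowest located minimum, in electronic energy at M06-2X/6-311+G(d,p)//B3LYP-D3(BJ)/def2-SVP in the gas phase. The final single point brings a barrier of 29.3 kcal/mol above the reactant at its lowest located minimum, in electronic energy at ωB97M-V/def2-TZVP//B3LYP-D3(BJ)/def2-SVP in the gas phase.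

A barrier leaves open where the step ends. What separates the two ends of the step? Between them the calculation places a reaction energy of 11.4 kcal/mol between the reactant and the product, each at its lowest located minimum, in electronic energy at B3LYP-D3(BJ)/def2-SVP in the gas phase. The exchange of basis set brings a reaction energy of 15.0 kcal/mol between the reactant and the product, each at its lowest located minimum, in electronic energy at B3LYP-D3(BJ)/6-31G(d)//B3LYP-D3(BJ)/def2-SVP in the gas phase. Next comes a reaction energy of 8.4 kcal/mol between the reactant and the product, each at its lowest located minimum, in electronic energy at M06-2X/6-311+G(d,p)//B3LYP-D3(BJ)/def2-SVP in the gas phase. The final single point brings a reaction energy of 9.6 kcal/mol between the reactant and the product, each at its lowest located minimum, in electronic energy at ωB97M-V/def2-TZVP//B3LYP-D3(BJ)/def2-SVP in the gas phase.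

That leaves the third question, how far each barrier stands from the starting number, taken in the same order. In electronic energy in the gas phase, the change from B3LYP-D3(BJ)/def2-SVP to B3LYP-D3(BJ)/6-31G(d)//B3LYP-D3(BJ)/def2-SVP raises the barrier, counted from the reactant at its lowest located minimum, by 3.7 kcal/mol. For the next single point, in electronic energy in the gas phase, the change from B3LYP-D3(BJ)/def2-SVP to M06-2X/6-311+G(d,p)//B3LYP-D3(BJ)/def2-SVP raises the barrier, counted from the reactant at its lowest located minimum, by 2.4 kcal/mol. For the final one, in electronic energy in the gas phase, the change from B3LYP-D3(BJ)/def2-SVP to ωB97M-V/def2-TZVP//B3LYP-D3(BJ)/def2-SVP raises the barrier, counted from the reactant at its lowest located minimum, by 2.6 kcal/mol.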